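The question is how high the barrier of this step stands and how its value depends on the kind of energy and on the point from which it is counted.

As drawn, `O=[N+]([O-])[C:4](/[CH:2]=[CH:5]/CCCC[CH:7]=[CH2:9])=[CH2:3]>>O=[N+]([O-])[C:4]1=[CH:2][C@H:5]2CCCC[C@H:7]2[CH2:9][CH2:3]1` has a nitro group on C4, and C4 stands next to C2 and to the methylene end C3. C5 carries a saturated chain of four methylene groups that runs to C7, and C7 is double-bonded to the methylene end C9. Two bonds form, C5-C7 and C3-C9. C2-C4 rises to a double bond, while C5-C2, C4-C3 and C7-C9 each drop to a single bond. The product as drawn holds two fused six-membered rings.

As drawn, from left to right, this step is an intramolecular Diels-Alder reaction.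

The forecaster reasoned that the nitro group made the diene electron poor. It reasoned that the plain terminal alkene would be an ill-matched partner and that this mismatch should raise the barrier. The forecaster argued that the tether should hold the two pi systems near each other and should lower the cost of reaching the cyclic transition state. The forecaster concluded that the step should run downhill since two pi bonds would become two sigma bonds.

For the numbers, here the level is ωB97M-V/def2-TZVP//B3LYP-D3(BJ)/def2-SVP in the gas phase, energies are told in electronic energy and a barrier is measured from the reactant at its lowest located minimum, save where something else is named. At the saddle point the ring fusion is cis. The calculation finds a barrier that comes to 18.2 kcal/mol above the reactant at its lowest located minimum, in electronic energy at ωB97M-V/def2-TZVP//B3LYP-D3(BJ)/def2-SVP in the gas phase. The blind forecast of 27.0 kcal/mol for the barrier in electronic energy above the reactant at its lowest located minimum at ωB97M-V/def2-TZVP//B3LYP-D3(BJ)/def2-SVP in the gas phase proved 8.8 kcal/mol too high.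

Zero-point energy is the vibrational energy that a molecule keeps even at absolute zero. With it included, the step shows a barrier that comes to 19.4 kcal/mol above the reactant at its lowest located minimum, in electronic energy with zero-point energy at ωB97M-V/def2-TZVP//B3LYP-D3(BJ)/def2-SVP in the gas phase. Enthalpy comes next, with a barrier that comes to 17.8 kcal/mol above the reactant at its lowest located minimum, in enthalpy at ωB97M-V/def2-TZVP//B3LYP-D3(BJ)/def2-SVP in the gas phase. The harmonic treatment brings a barrier that comes to 23.3 kcal/mol above the reactant at its lowest located minimum, in free energy (harmonic, 1 atm) at ωB97M-V/def2-TZVP//B3LYP-D3(BJ)/def2-SVP in the gas phase. The treatment of low modes brings a barrier that comes to 21.9 kcal/mol above the reactant at its lowest located minimum, in free energy (low modes after Grimme, 1 atm) at ωB97M-V/def2-TZVP//B3LYP-D3(BJ)/def2-SVP in the gas phase. At the other standard state, the harmonic route arrives at a barrier that comes to 23.3 kcal/mol above the reactant at its lowest located minimum, in free energy (harmonic, 1 M) at ωB97M-V/def2-TZVP//B3LYP-D3(BJ)/def2-SVP in the gas phase. The route with treated low modes arrives there at a barrier that comes to 21.9 kcal/mol above the reactant at its lowest located minimum, in free energy (low modes after Grimme, 1 M) at ωB97M-V/def2-TZVP//B3LYP-D3(BJ)/def2-SVP in the gas phase.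

The count can also begin at the end of the path itself, and there stands a barrier that comes to 16.4 kcal/mol above the minimum at the reactant end of the path, in electronic energy at ωB97M-V/def2-TZVP//B3LYP-D3(BJ)/def2-SVP in the gas phase.

The step leads to the product. The path shows a -44.1 kcal/mol reaction energy between the minima at the two ends of the path, in electronic energy at B3LYP-D3(BJ)/def2-SVP in the gas phase. It also has a -46.2 kcal/mol reaction energy between the minima at the two ends of the path, in electronic energy at ωB97M-V/def2-TZVP//B3LYP-D3(BJ)/def2-SVP in the gas phase. The step carries a -49.8 kcal/mol reaction energy between the reactant and the product, each at its lowest located minimum, in electronic energy at ωB97M-V/def2-TZVP//B3LYP-D3(BJ)/def2-SVP in the gas phase. On the energy of the whole step, the blind forecast of -38.0 kcal/mol for the reaction energy in electronic energy between the reactant and the product, each at its lowest located minimum at ωB97M-V/def2-TZVP//B3LYP-D3(BJ)/def2-SVP in the gas phase proved 11.8 kcal/mol too high.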